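`N#C[CH2:1][O:8][CH:3]=[O:6]`

Note to self on the formate pair. The single change: C1 carries a cyano group in `N#C[CH2:1][O:8][CH:3]=[O:6]` and a methyl group in `C[CH2:1][O:8][CH:3]=[O:6]`. Everything else in the skeleton is the same. C1 is itself a reacting atom.

What happens, read off the labelled reaction `N#C[CH2:1][O:8][CH:3]=[O:6]>>[H][H].[O+:6]#[C-:3].N#C[CH:1]=[O:8]`: the formate falls apart into three fragments. H3-H1 forms. C3-H3 breaks, C1-H1 breaks and C3-O8 breaks. The reacting atoms C1, H1, H3, C3 and O8 make a ring of five atoms at the transition state. The methyl member does the same thing and gives `CC=O` where the cyano member gives `N#CC=O`.

Questions to carry along. What does the swap on C1 do to the barrier? Which of the bonds at C1 notices it? Where does the step end in energy?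

Convention, stated one time: unless something else is named, an energy here is an electronic energy at ωB97M-V/def2-TZVP on geometries from B3LYP-D3(BJ)/def2-SVP in the gas phase, and a barrier is counted from the minimum at the reactant end of the path. For the effect of the swap, the calculation gives that the barrier in electronic energy above the minimum at the reactant end of the path at ωB97M-V/def2-TZVP//B3LYP-D3(BJ)/def2-SVP in the gas phase of the cyano member and that of the methyl member lie 0.3 kcal/mol apart, which counts as about the same.

Now the transition states, bond by bond. Also one time: the bond orders are of Wiberg's kind, in the IAO basis, at B3LYP-D3(BJ)/def2-SVP.

The group stands on C1. C1-H1 is the bond to ask about at the start. In progress, the calculation gives that the share of its change in bond order that C1-H1 has made at the transition state of the methyl member, 64%, and that at the transition state of the cyano member, 65%, are about the same. In length, C1-H1 at the transition state of the methyl member, 1.57 Å, and that bond at the transition state of the cyano member, 1.59 Å, are about the same.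

O8 is the other ring neighbour of C1. How does the bond from O8 to C3 look? Here the share of its change in bond order that O8-C3 has made at the transition state of the methyl member, 62%, and the share of its change in bond order that C3-O8 has made at the transition state of the cyano member, 64%, are about the same. The lengths are a separate matter: O8-C3 at the transition state of the methyl member, 1.87 Å, is shorter than C3-O8 at the transition state of the cyano member, 1.91 Å.

C3-H3 sits across the ring from the varied group. For it, the share of its change in bond order that C3-H3 has made at the transition state of the methyl member, 63%, and that at the transition state of the cyano member, 63%, are about the same, and C3-H3 at the transition state of the methyl member, 1.56 Å, and that bond at the transition state of the cyano member, 1.56 Å, are about the same.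

Then the new bond between the two hydrogens. The calculation gives that the share of its change in bond order that H1-H3 has made at the transition state of the methyl member, 53%, and the share of its change in bond order that H3-H1 has made at the transition state of the cyano member, 53%, are about the same, and H1-H3 at the transition state of the methyl member, 0.91 Å, and H3-H1 at the transition state of the cyano member, 0.91 Å, are about the same.

How evenly do the breaking bonds go within each member? According to the calculation, at the transition state of the methyl member, C3-H3, C1-H1 and O8-C3 are about equally far along. For the other one, C3-O8 and C3-H3 are about equally far along at the transition state of the cyano member.

Position on the path: the calculation gives that the transition state is late in both members.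

Where does the step end? The calculation gives that the reaction energy in electronic energy between the minima at the two ends of the path at ωB97M-V/def2-TZVP//B3LYP-D3(BJ)/def2-SVP in the gas phase for the cyano member, 36.1 kcal/mol, is higher than that for the methyl member, 31.8 kcal/mol.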